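Tert-butyl member: `CC(C)(C)[C@H:1]([CH:3]=[CH2:6])[N+:9](C)(C)[O-:5]>>CC(C)(C)/[CH:1]=[CH:3]/[CH2:6][O:5][N:9](C)C`

Isopropyl member: `CC(C)[C@H:1]([CH:3]=[CH2:6])[N+:9](C)(C)[O-:5]>>CC(C)/[CH:1]=[CH:3]/[CH2:6][O:5][N:9](C)C`

Taken from left to right as drawn, each of the two reactions is a [2,3]-Meisenheimer rearrangement of an allylic amine oxide.

One change separates the two structures: C1 bears a tert-butyl group in the tert-butyl member and an isopropyl group in the isopropyl member. On the left-hand side of each reaction stands the amine oxide, with a formal positive charge on N9 and a formal negative charge on O5. There, C1 is a stereocentre bonded to N9 and to C3, and a double bond joins C3 to the terminal carbon C6. On the right-hand side stands an uncharged open-chain hydroxylamine ether, its double bond drawn trans. The bond changes are common to both reactions. C6-O5 forms, so O5 now links C6 to N9. C1-N9 breaks, so C1 has lost its nitrogen. C6-C3 drops to a single bond, and C3-C1 rises to a double bond. The changed group sits directly on C1, an atom whose bonds change, on both sides. On the left, C1 holds that group and N9; on the right, C1 is an alkene carbon holding that group and double-bonded to C3.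

Both reaction energies are defined alike: the difference between the reactant and the product, each at its lowest located minimum, with the left-hand side subtracted; the same structures, those optimised at B3LYP-D3(BJ)/def2-SVP, are used at both levels; two reaction energies within 1.0 kcal/mol of each other are too close to call; otherwise the more negative one is named as the lower; only the level changes; the reaction energies stay electronic and in the gas phase.

The reaction energies at B3LYP/def2-SVP are -28.0 kcal/mol (the tert-butyl member) and -22.7 kcal/mol (the isopropyl member): a difference of 5.3 kcal/mol, and the tert-butyl member lies lower.

At B3LYP-D3(BJ)/def2-SVP the reaction energy of the tert-butyl member is -22.1 kcal/mol and that of the isopropyl member -17.4 kcal/mol; the two differ by 4.7 kcal/mol, with the tert-butyl member the lower.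

Run the isopropyl member's reaction forwards and the tert-butyl member's backwards, on paper: the energy of that exchange is the isopropyl member's reaction energy less the tert-butyl member's.

The step from B3LYP/def2-SVP to B3LYP-D3(BJ)/def2-SVP changes the reaction energy of the tert-butyl member by +5.9 kcal/mol and that of the isopropyl member by +5.3 kcal/mol; that takes the difference from +5.3 kcal/mol to +4.7 kcal/mol: a change of 0.6 kcal/mol.

For this class the count runs over 128 pairs, which draw on 81 reactions: signs aside, the median is 2.2 kcal/mol for a reaction energy's shift and 0.6 kcal/mol for a difference's change, and 1.2 kcal/mol bounds the change in eight pairs out of ten; ranking is possible at B3LYP/def2-SVP for 86 pairs: at B3LYP-D3(BJ)/def2-SVP the ranking comes out the same in 72, opposite in none, too close to call in 14; this pair was itself counted for the class.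

On a further pair from this class, no correction is applied: the difference at B3LYP/def2-SVP is taken over at B3LYP-D3(BJ)/def2-SVP, and eight times out of ten that misses by 1.2 kcal/mol or less; of the 86 ranked pairs the ranking survives in 72; one reaction energy alone shifts by 2.2 kcal/mol in the median, at least double the 0.6 kcal/mol of a difference; the counts compare one setting with the other and give no verdict on either level.

Held against that rule, this pair's difference changes by 0.6 kcal/mol, within the rule's 1.2 kcal/mol; at B3LYP/def2-SVP as at B3LYP-D3(BJ)/def2-SVP, the lower reaction energy belongs to the tert-butyl member.

How often such an estimate holds was counted on some computed cases of the class; for further cases it may hold less often.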